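`C[C:8](=[O:10])[C:2](C1CCC1)=[C:4]=[O:9].FC(F)(F)[CH:6]=[O:1]>>C[C:8]1=[C:2](C2CCC2)[C:4](=[O:9])[O:1][C@@H:6](C(F)(F)F)[O:10]1`

`C[C:8](=[O:10])[C:2](C(F)(F)F)=[C:4]=[O:9].FC(F)(F)[CH:6]=[O:1]>>C[C:8]1=[C:2](C(F)(F)F)[C:4](=[O:9])[O:1][C@@H:6](C(F)(F)F)[O:10]1`

The pair shown is made of two reactions of a single class: from left to right as drawn, a [4+2] cycloaddition of an alpha-oxoketene with a carbonyl compound to a 1,3-dioxin-4-one each time.

Both members start from the same aldehyde, `[O:1]=[CH:6]C(F)(F)F`, with carbonyl carbon C6 and carbonyl oxygen O1. Both also use a ketene partner of the same build: an acetyl group, with carbonyl carbon C8 and oxygen O10, and a ketene unit, with carbon C4 and oxygen O9, each attached to C2. The left-hand side of the cyclobutyl member is the aldehyde plus `C[C:8](=[O:10])[C:2](=[C:4]=[O:9])C1CCC1`. The left-hand side of the trifluoromethyl member is the aldehyde plus `C[C:8](=[O:10])[C:2](=[C:4]=[O:9])C(F)(F)F`. The right-hand side of each is one molecule: `C[C:8]1=[C:2](C2CCC2)[C:4](=[O:9])[O:1][C@@H:6](C(F)(F)F)[O:10]1` for the cyclobutyl member and `C[C:8]1=[C:2](C(F)(F)F)[C:4](=[O:9])[O:1][C@@H:6](C(F)(F)F)[O:10]1` for the trifluoromethyl member. Its six-membered ring runs C8, C2, C4, O1, C6, O10. On the way from left to right as drawn, O10-C6 forms and C4-O1 forms. O10-C8 drops to a single bond, C2-C4 drops to a single bond, and C6-O1 drops to a single bond. C8-C2 rises to a double bond. The one group that is changed stands on C2: the cyclobutyl member carries a cyclobutyl ring there, the trifluoromethyl member a trifluoromethyl group. On the left-hand side, C2 is the carbon joining C8 to C4. On the right-hand side, the group stands on the same atom, now a ring carbon. That puts the group directly on an atom whose bonds change.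

A difference of 1.0 kcal/mol or less is too close to call; above that, the lower reaction energy is the more negative or less positive one; the four reaction energies are electronic energies, computed at B3LYP-D3(BJ)/def2-SVP; both reaction energies are defined alike: the difference between the separate, relaxed molecules of the two sides, with the left-hand side subtracted; the same structures, those optimised in the gas phase, are used in both media.

The cyclobutyl member's reaction energy in the gas phase amounts to -36.0 kcal/mol, the trifluoromethyl member's to -34.4 kcal/mol; the difference comes to 1.6 kcal/mol, and the lower value belongs to the cyclobutyl member.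

The cyclobutyl member has a reaction energy of -34.9 kcal/mol in a conductor-like polarizable continuum model of acetonitrile, the trifluoromethyl member one of -35.2 kcal/mol; neither is named as the lower, since 0.3 kcal/mol is too close to call.

Subtracting the cyclobutyl member's reaction energy from the trifluoromethyl member's gives the energy of a formal exchange: the trifluoromethyl member's reaction forwards, the cyclobutyl member's backwards.

The cyclobutyl member's reaction energy shifts by +1.1 kcal/mol between the gas phase and the conductor-like model of acetonitrile; the trifluoromethyl member's shifts by -0.8 kcal/mol; with its sign, the difference is +1.6 kcal/mol before and -0.3 kcal/mol after the change, 1.9 kcal/mol apart.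

The count for this class covers 824 pairs built from 468 reactions: the median sizes are 1.7 kcal/mol for the shift of a reaction energy and 0.5 kcal/mol for the change of a difference; in eight pairs out of ten the change stays at 1.1 kcal/mol or less; ranking is possible in the gas phase for 551 pairs: in the conductor-like model of acetonitrile the ranking comes out the same in 502, opposite in 1, too close to call in 48; that count includes this pair.

If a further pair from the class is to be judged, the difference in the gas phase serves as the estimate in the conductor-like model of acetonitrile, to within 1.1 kcal/mol eight times out of ten; of the 551 ranked pairs the ranking survives in 502; one reaction energy alone shifts by 1.7 kcal/mol in the median, at least double the 0.5 kcal/mol of a difference; the accuracy of the continuum model is not what these counts test.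

Carried over unchanged, this pair's difference would be off by 1.9 kcal/mol, outside the 1.1 kcal/mol allowed; in the gas phase the lower reaction energy belongs to the cyclobutyl member; in the conductor-like model of acetonitrile the call is too close.

How often such an estimate holds was counted on some computed cases of the class; for further cases it may hold less often.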